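We begin with the two molecules on the board. In `C[Si](C)(C)[c:8]1[cH:7][cH:1]o[cH:2]1` the trimethylsilyl group stands on C8. C8 is bonded to C2 and to C7, and the ring oxygen joins C2 to C1. C2 therefore has the silyl-bearing carbon as its neighbour, while C1 has C7, which carries a hydrogen. In `FC[CH:6]=[O:9]` the fluoromethyl group stands on C6, the carbon of the C6-O9 double bond.

The aldehyde can bridge C1 and C2 in two ways, and we draw both. The para pairing is `C[Si](C)(C)[c:8]1[cH:7][cH:1]o[cH:2]1.FC[CH:6]=[O:9]>>C[Si](C)(C)[C:8]1=[CH:7][C@H:1]2O[C@@H:2]1[O:9][C@@H:6]2CF`. Here C1-C6 forms and C2-O9 forms. The meta pairing is `C[Si](C)(C)[c:8]1[cH:7][cH:1]o[cH:2]1.FC[CH:6]=[O:9]>>C[Si](C)(C)[C:8]1=[CH:7][C@H:1]2O[C@@H:2]1[C@H:6](CF)[O:9]2`. Here C2-C6 forms and C1-O9 forms. In both pairings C7-C8 rises to a double bond, C1-C7 and C8-C2 drop to single bonds, and C6-O9 drops to a single bond. Each pairing also goes by two names, exo and endo, and the same bonds change under either name. That gives us four paths to follow: exo para, exo meta, endo meta and endo para. In each of them the reacting atoms form a ring of six atoms at the transition state.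

So we have three things to ask. How far apart are the reacting atoms at each transition state? How far has each new bond come? And how high is each barrier?

We need one convention for the second question: bond orders are Wiberg bond orders in the IAO basis, at B3LYP-D3(BJ)/def2-SVP.

Take exo para. The optimised structure has 1.84 Å for C1-C6 and 2.03 Å for C2-O9 at the transition state of the exo para path. In this structure, C1-C6 stands at 65% of its change in bond order, and C2-O9 stands at 40% of its change in bond order.

Now exo meta, where the calculation has 1.82 Å for C2-C6 and 2.04 Å for C1-O9 at the transition state of the exo meta path. For its two new bonds, C2-C6 stands at 66% of its change in bond order, and C1-O9 stands at 40% of its change in bond order.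

Endo meta comes next, with 1.85 Å for C2-C6 and 2.02 Å for C1-O9 at the transition state of the endo meta path. Here C2-C6 stands at 64% of its change in bond order, and C1-O9 stands at 40% of its change in bond order.

Then endo para, with 1.84 Å for C1-C6 and 2.01 Å for C2-O9 at the transition state of the endo para path. Its bonds stand like this: C1-C6 stands at 66% of its change in bond order, and C2-O9 stands at 41% of its change in bond order.

Now we turn to the energies. Unless something else is named, an energy here is an electronic energy at ωB97M-V/def2-TZVP on geometries from B3LYP-D3(BJ)/def2-SVP in the gas phase and a barrier is counted from the separated molecules. In rising order of the barrier in electronic energy above the separated molecules at ωB97M-V/def2-TZVP//B3LYP-D3(BJ)/def2-SVP in the gas phase: the endo para path, 19.9 kcal/mol, and the endo meta path, 20.0 kcal/mol, and the exo meta path, 20.2 kcal/mol, and the exo para path, 20.2 kcal/mol, about the same.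

We look at the two endo paths side by side: the barrier in electronic energy above the separated molecules at ωB97M-V/def2-TZVP//B3LYP-D3(BJ)/def2-SVP in the gas phase of the endo para path and that of the endo meta path lie 0.1 kcal/mol apart, which counts as about the same. The endo para path and the endo meta path lie too close to name a winner. Across all four paths we have a range of 0.3 kcal/mol between the lowest and the highest value of the barrier in electronic energy above the separated molecules at ωB97M-V/def2-TZVP//B3LYP-D3(BJ)/def2-SVP in the gas phase in the series.

What can we say about the four transition states themselves? Which new bond has come further in each? At the transition state of the exo para path, C2-O9 is less advanced than C1-C6, and at the transition state of the exo meta path, C2-C6 is further along than C1-O9. C2-C6 is further along than C1-O9 at the transition state of the endo meta path, and at the transition state of the endo para path, C1-C6 is further along than C2-O9.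

And where on the path does each saddle point stand? The transition state is central in all four paths.

Each path also has its reaction energy, and we write these on the board too. We start with a reaction energy of -2.5 kcal/mol in electronic energy between the separate, relaxed molecules of the two sides at ωB97M-V/def2-TZVP//B3LYP-D3(BJ)/def2-SVP in the gas phase on the exo para path. Beside it goes a reaction energy of -2.9 kcal/mol in electronic energy between the separate, relaxed molecules of the two sides at ωB97M-V/def2-TZVP//B3LYP-D3(BJ)/def2-SVP in the gas phase on the exo meta path. Then comes a reaction energy of -1.8 kcal/mol in electronic energy between the separate, relaxed molecules of the two sides at ωB97M-V/def2-TZVP//B3LYP-D3(BJ)/def2-SVP in the gas phase on the endo meta path. The fourth entry is a reaction energy of -1.3 kcal/mol in electronic energy between the separate, relaxed molecules of the two sides at ωB97M-V/def2-TZVP//B3LYP-D3(BJ)/def2-SVP in the gas phase on the endo para path.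

One further pair of numbers belongs to the two endo paths. We note a barrier of 15.9 kcal/mol in electronic energy above the separated molecules at B3LYP-D3(BJ)/def2-SVP in the gas phase on the endo meta path. Beside it we put a barrier of 17.2 kcal/mol in electronic energy above the separated molecules at B3LYP-D3(BJ)/def2-SVP in the gas phase on the endo para path.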